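At the reactant end of the path, every atom still has the bonding of the left-hand side of the reaction as drawn: `C/[N+:8]([CH2-:6])=[CH:2]/[C:5](C)=O.FC[C:3]#[CH:1]>>C[N:8]1[CH2:6][C:3](CF)=[CH:1][C@H:2]1[C:5](C)=O`. The step drawn here, read from left to right, is a 1,3-dipolar cycloaddition of an azomethine ylide to an alkyne. The ylide `[CH2-:6]/[N+:8](C)=[CH:2]\[C:5](C)=O` holds a chain of three atoms: the methylene end C6, the nitrogen N8 and the carbon C2. N8 carries a methyl group and the formal positive charge, and C6 carries the formal negative charge. C2 bears one hydrogen and an acetyl group, whose carbonyl carbon is C5. The alkyne `[CH:1]#[C:3]CF` has a triple bond between C1 and C3. C1 is the terminal carbon with its hydrogen, and C3 bears the fluoromethyl group.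

Reading across to the right-hand side, two bonds form, C2-C1 and C6-C3. The product `C[C:5](=O)[C@@H:2]1[CH:1]=[C:3](CF)[CH2:6][N:8]1C` holds a five-membered ring with one nitrogen in it. Around that ring run N8, C6, C3, C1 and C2. C1-C3 is drawn there as a double bond, C2-N8 has dropped from a double to a single bond, C3 keeps the fluoromethyl group, and C2 is a stereocentre that bears the acetyl group. The drawing says which atoms end up joined. It leaves open how high the path climbs and where on it the transition state stands.

The bond orders are of Wiberg's kind, in the IAO basis. Unless something else is named, an energy here is an electronic energy at B3LYP-D3(BJ)/def2-SVP in the gas phase and a barrier is counted from the complex of the two partners. On the climb, the atoms to watch are C2 with C1 and C6 with C3. In the calculation, 25% of the way along the stretch of the path in which the bonds change, the electronic energy at B3LYP-D3(BJ)/def2-SVP in the gas phase lies 8.3 kcal/mol above the complex of the two partners; C2-C1 measures 2.54 Å (bond order 0.15), C6-C3 measures 2.49 Å (0.17).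

Where does the transition state lie? The transition state is reached at 33% of the stretch of the path in which the bonds change. How high does it stand? The calculation places there a barrier of 8.8 kcal/mol in electronic energy above the complex of the two partners at B3LYP-D3(BJ)/def2-SVP in the gas phase. Beside that figure stands a barrier of 9.7 kcal/mol in electronic energy above the complex of the two partners at ωB97M-V/def2-TZVP//B3LYP-D3(BJ)/def2-SVP in the gas phase. Is this transition state early or late? Early or late is judged here by the bond orders: on average the two forming bonds have come 23% of their way at the transition state (early under 40%, late over 60%), which makes it early; the place on the way, in per cent of the stretch, is a second measure. Along the path the bonds change in one stage.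

Now to the other side of the transition state, and again to C2 with C1 and C6 with C3. On the calculated path, 51% of the way along the stretch of the path in which the bonds change, the electronic energy at B3LYP-D3(BJ)/def2-SVP in the gas phase lies 3.7 kcal/mol above the complex of the two partners; C2-C1 measures 2.23 Å (bond order 0.45), C6-C3 measures 2.09 Å (0.53). Still to come, from the point at 51% of that stretch the energy has 64.4 kcal/mol yet to fall to the minimum at the product end of the path. For the whole step the calculation arrives at a reaction energy that comes to -60.7 kcal/mol in electronic energy between the minima at the two ends of the path at B3LYP-D3(BJ)/def2-SVP in the gas phase.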